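`COC[N:8]([CH:1]=[O:6])[Si:2](C)(C)C`

A: Start with the left side as drawn. N8 carries three groups: a methoxymethyl group, the formyl carbon C1 with its hydrogen and O6, and Si2 with its three methyl groups. O6 has no silicon on it yet.

B: And the right side?

A: Si2 sits on O6, N8 keeps the methoxymethyl group, and C1 keeps its hydrogen. Written out, the step is `COC[N:8]([CH:1]=[O:6])[Si:2](C)(C)C>>COC/[N:8]=[CH:1]/[O:6][Si:2](C)(C)C`. Si2-O6 forms and Si2-N8 breaks. N8-C1 rises to a double bond and C1-O6 drops to a single bond.

B: What kind of step is that?

A: The step drawn here, read from left to right, is a 1,3-shift of a silyl group from nitrogen to oxygen.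

B: What would one expect from the structures alone, with no calculation at hand?

A: The forecaster reasoned that silicon would tolerate a bridging position between N8 and O6. It argued that the cyclic passage and the partial loss of amide conjugation would cost energy. The forecaster judged the height of the barrier by weighing these against each other.

B: And the energy of the product against the reactant?

A: The forecaster reasoned that the strong silicon-oxygen bond would favour the product. It thought that the lost amide conjugation would pull the other way. The forecaster concluded that the product should lie below the reactant.

B: Now the calculation. What convention do we use?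

A: The level is ωB97M-V/def2-TZVP//B3LYP-D3(BJ)/def2-SVP in the gas phase and the energies are given in electronic energy, unless something else is named; a barrier is counted from the reactant at its lowest located minimum. The saddle point stands at a barrier of 21.1 kcal/mol in electronic energy above the reactant at its lowest located minimum at ωB97M-V/def2-TZVP//B3LYP-D3(BJ)/def2-SVP in the gas phase. The blind forecast of 29.0 kcal/mol for the barrier in electronic energy above the reactant at its lowest located minimum at ωB97M-V/def2-TZVP//B3LYP-D3(BJ)/def2-SVP in the gas phase lies 7.9 kcal/mol over the calculated value.

B: That is the bare electronic energy. What comes next?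

A: Zero-point energy gives a barrier of 20.6 kcal/mol in electronic energy with zero-point energy above the reactant at its lowest located minimum at ωB97M-V/def2-TZVP//B3LYP-D3(BJ)/def2-SVP in the gas phase. Enthalpy gives a barrier of 20.2 kcal/mol in enthalpy above the reactant at its lowest located minimum at ωB97M-V/def2-TZVP//B3LYP-D3(BJ)/def2-SVP in the gas phase. The harmonic free energy gives a barrier of 20.9 kcal/mol in free energy (harmonic, 1 atm) above the reactant at its lowest located minimum at ωB97M-V/def2-TZVP//B3LYP-D3(BJ)/def2-SVP in the gas phase. With the other standard state, the calculation has a barrier of 20.9 kcal/mol in free energy (harmonic, 1 M) above the reactant at its lowest located minimum at ωB97M-V/def2-TZVP//B3LYP-D3(BJ)/def2-SVP in the gas phase.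

B: What does the treatment of low modes after Grimme do?

A: Each vibration's entropy is placed between that of a harmonic oscillator and that of a free rotor, the softer vibrations closer to the rotor, while zero-point energy and enthalpy stay harmonic. Treated so, the step shows a barrier of 20.9 kcal/mol in free energy (low modes after Grimme, 1 atm) above the reactant at its lowest located minimum at ωB97M-V/def2-TZVP//B3LYP-D3(BJ)/def2-SVP in the gas phase. Its counterpart for the other standard state is a barrier of 20.9 kcal/mol in free energy (low modes after Grimme, 1 M) above the reactant at its lowest located minimum at ωB97M-V/def2-TZVP//B3LYP-D3(BJ)/def2-SVP in the gas phase.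

B: And other levels on the same geometries?

A: On the geometries optimised at B3LYP-D3(BJ)/def2-SVP, the saddle point's and those of the minima on both sides, the barrier in electronic energy above the reactant at its lowest located minimum in the gas phase comes to 24.0 kcal/mol at B3LYP-D3(BJ)/def2-SVP, 23.1 kcal/mol at B3LYP-D3(BJ)/def2-TZVP, 21.4 kcal/mol at PBE0-D3(BJ)/def2-TZVP, 24.7 kcal/mol at ωB97X-D/6-311+G(d,p) and 21.1 kcal/mol at ωB97M-V/def2-TZVP.

B: How does each compare with the level of the geometries?

A: Going from B3LYP-D3(BJ)/def2-SVP to B3LYP-D3(BJ)/def2-TZVP//B3LYP-D3(BJ)/def2-SVP, in electronic energy in the gas phase, moves the barrier, counted from the reactant at its lowest located minimum, by 0.9 kcal/mol, which counts as about the same. Going from B3LYP-D3(BJ)/def2-SVP to PBE0-D3(BJ)/def2-TZVP//B3LYP-D3(BJ)/def2-SVP, in electronic energy in the gas phase, lowers the barrier, counted from the reactant at its lowest located minimum, by 2.6 kcal/mol. Going from B3LYP-D3(BJ)/def2-SVP to ωB97X-D/6-311+G(d,p)//B3LYP-D3(BJ)/def2-SVP, in electronic energy in the gas phase, moves the barrier, counted from the reactant at its lowest located minimum, by 0.7 kcal/mol, which counts as about the same.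

B: Where does the step lead?

A: The path ends with a reaction energy of 4.6 kcal/mol in electronic energy between the minima at the two ends of the path at ωB97M-V/def2-TZVP//B3LYP-D3(BJ)/def2-SVP in the gas phase. The calculation also has a reaction energy of 7.9 kcal/mol in electronic energy between the minima at the two ends of the path at B3LYP-D3(BJ)/def2-SVP in the gas phase. The step shows a reaction energy of 4.9 kcal/mol in electronic energy between the separate, relaxed molecules of the two sides at ωB97M-V/def2-TZVP//B3LYP-D3(BJ)/def2-SVP in the gas phase. The blind forecast of -4.0 kcal/mol for the reaction energy in electronic energy between the separate, relaxed molecules of the two sides at ωB97M-V/def2-TZVP//B3LYP-D3(BJ)/def2-SVP in the gas phase lies 8.9 kcal/mol under the calculated value.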